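Which bonds are made and which are lost in the step drawn here, and what is the molecule on each side? The step is `CC(C)[C:7](=[CH2:8])[CH2:3][B-:9](F)(F)[N+:2](C)=[CH2:6]>>CC(C)[C:7]([CH2:8][CH2:6][N:2](C)[B:9](F)F)=[CH2:3]`. The step drawn here, read from left to right, is a transfer of the allyl group from boron to the imine carbon within the adduct of an allylborane with an imine, over a ring of six, giving an aminoborane.

On the reactant side, C7 carries an isopropyl group and is bonded to C3, a methylene carbon attached to B9. B9 carries two fluorines and a negative formal charge. N2, bonded to B9, carries a methyl group and a positive formal charge. C7 is double-bonded to the terminal methylene C8, and N2 is double-bonded to the methylene C6. The reactant is a single open-chain molecule, and its reacting atoms lie along one chain in the order C8, C7, C3, B9, N2, C6, with a methylene carbon at each end. The product is also a single open-chain molecule, and it is neutral at every atom. C8-C6 is the new bond, joining the two ends of that chain. C3-B9 breaks, which detaches boron from the allyl carbons. C7-C3 rises to a double bond, making C3 the terminal methylene of the product, and C8-C7 drops to a single bond. N2-C6 also drops to a single bond, and the amine nitrogen N2 keeps its bond to B9. B9 and N2 carry zero formal charge on this side.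

For both reaction energies the reactant side's energy is taken off the product side's: a difference between the reactant and the product, each at its lowest located minimum; everything here is at B3LYP-D3(BJ)/def2-SVP in the gas phase, the geometries and harmonic frequencies too; the class is one in which one molecule becomes another; free energies are for ideal gases at 298.15 K, each species at 1 atm; the entropy term of a correction is minus that temperature times the change of entropy, so a loss of entropy gives it a plus sign. In electronic energy the reaction energy is -26.5 kcal/mol, in free energy -24.6 kcal/mol: this step's correction comes to +1.9 kcal/mol. Whatever the class, over 17,607 computed steps in which one molecule becomes another, the largest with 26 non-hydrogen atoms, the corrections have +0.1 kcal/mol as their median, and four in five of them lie from -1.6 kcal/mol to +3.1 kcal/mol; where no class is known, the rule by the count of molecules adds nothing to the electronic reaction energy; keep a margin of 3.0 kcal/mol. Among 192 counted steps of this class the median correction is +1.5 kcal/mol; +0.5 kcal/mol to +2.6 kcal/mol holds four in five; the step told here stands inside that range. To estimate the reaction energy in free energy of a further step of this class, add 1.5 kcal/mol to its electronic reaction energy and allow a margin of 1.1 kcal/mol (how far that range reaches from its median: at least four in five of the counted steps stay within that margin); what the margin covers is the correction's spread, not the error of a reaction energy; a class whose margin is over half of its median (1.1 kcal/mol on 1.5 kcal/mol) settles the correction's sign in four cases of five and leaves its size between +0.5 kcal/mol and +2.6 kcal/mol: the sign carries over, the amount does not. On this step the rule by the count of molecules adds nothing: -26.5 kcal/mol against -24.6 kcal/mol computed, 1.9 kcal/mol apart, inside the count's margin of 3.0 kcal/mol. By the class's median, -26.5 kcal/mol plus 1.5 kcal/mol, the estimate for this step is -25.0 kcal/mol: a gap of 0.4 kcal/mol to the computed -24.6 kcal/mol, inside the class's margin of 1.1 kcal/mol; on this step the class's rule is the closer of the two.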